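The bonds at stake stand in the reaction `Br/[CH:7]=[CH:8]/[CH:5]=[CH2:9].c1cncc(C[CH:4]=[O:1])c1>>Br[C@@H:7]1[CH:8]=[CH:5][CH2:9][C@@H:4](Cc2cccnc2)[O:1]1`: C9-C4 and C7-O1 form, C4-O1 drops to a single bond, C9-C5 and C8-C7 drop to single bonds, and C5-C8 rises to a double bond. The two partners are the diene `Br/[CH:7]=[CH:8]/[CH:5]=[CH2:9]`, with bromine on C7 and a methylene end at C9, and the carbonyl compound `c1cncc(C[CH:4]=[O:1])c1`, whose C4 carries the methylene link to the pyridine ring. Each end of the diene, C7 or C9, can meet either end of the carbonyl group, and that is the fork. The other orientation appears in `Br/[CH:7]=[CH:8]/[CH:5]=[CH2:9].c1cncc(C[CH:4]=[O:1])c1>>Br[C@H:7]1[CH:8]=[CH:5][CH2:9][O:1][C@@H:4]1Cc1cccnc1`: here C7-C4 and C9-O1 form, while C4-O1, C7-C8 and C5-C9 drop to single bonds and C8-C5 rises to a double bond. Either way the product holds a ring of six atoms, made of O1, C4, C5, C7, C8 and C9. The orientation named meta places O1 between C7 and C4; the one named ortho joins C7 directly to C4. Each orientation splits again by name into an exo and an endo path, with the same bonds and a different relative configuration: the exo meta product `Br[C@@H]1C=CC[C@@H](Cc2cccnc2)O1` stands against the endo meta product `Br[C@@H]1C=CC[C@H](Cc2cccnc2)O1`, and the exo ortho product `Br[C@H]1C=CCO[C@@H]1Cc1cccnc1` against the endo ortho product `Br[C@H]1C=CCO[C@H]1Cc1cccnc1`. At each transition state the reacting atoms form a ring of six atoms. How long are the forming bonds there, how far have they come, how high is each barrier, and do the four paths stand apart?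

For the progress of each bond, the bond orders are of Wiberg's kind, in the IAO basis, at B3LYP-D3(BJ)/def2-SVP. Take the exo meta path. The optimised transition state has C9-C4 at 2.00 Å and C7-O1 at 2.08 Å at the transition state of the exo meta path, and the two forming bonds have made 40% of their change in bond order on average. For the energies, the setting, unless another is named: electronic energy, ωB97M-V/def2-TZVP//B3LYP-D3(BJ)/def2-SVP, the gas phase, with a barrier measured from the separated molecules. This saddle point carries a barrier on the exo meta path of 23.0 kcal/mol in electronic energy above the separated molecules at ωB97M-V/def2-TZVP//B3LYP-D3(BJ)/def2-SVP in the gas phase. On the endo meta path the same bonds form. The optimised transition state shows C9-C4 at 1.92 Å and C7-O1 at 2.16 Å at the transition state of the endo meta path, and the two forming bonds have made 39% of their change in bond order on average. Next comes a barrier on the endo meta path of 22.0 kcal/mol in electronic energy above the separated molecules at ωB97M-V/def2-TZVP//B3LYP-D3(BJ)/def2-SVP in the gas phase. The ortho pair makes the other two bonds. The exo ortho structure shows C7-C4 at 2.10 Å and C9-O1 at 1.99 Å at the transition state of the exo ortho path, and the two forming bonds have made 42% of their change in bond order on average. With it goes a barrier on the exo ortho path of 23.7 kcal/mol in electronic energy above the separated molecules at ωB97M-V/def2-TZVP//B3LYP-D3(BJ)/def2-SVP in the gas phase. In the endo ortho structure the calculation finds C7-C4 at 2.08 Å and C9-O1 at 1.99 Å at the transition state of the endo ortho path, and the two forming bonds have made 42% of their change in bond order on average. Its saddle point carries a barrier on the endo ortho path of 22.7 kcal/mol in electronic energy above the separated molecules at ωB97M-V/def2-TZVP//B3LYP-D3(BJ)/def2-SVP in the gas phase.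

Now the two endo paths side by side: the barrier in electronic energy above the separated molecules at ωB97M-V/def2-TZVP//B3LYP-D3(BJ)/def2-SVP in the gas phase of the endo meta path and that of the endo ortho path lie 0.7 kcal/mol apart, which counts as about the same. The endo meta path and the endo ortho path lie too close to name a winner. Across the four paths the calculation spans a range of 1.7 kcal/mol between the lowest and the highest value of the barrier in electronic energy above the separated molecules at ωB97M-V/def2-TZVP//B3LYP-D3(BJ)/def2-SVP in the gas phase in the series. Pairing the endo meta path with the exo ortho path, the barrier in electronic energy above the separated molecules at ωB97M-V/def2-TZVP//B3LYP-D3(BJ)/def2-SVP in the gas phase on the endo meta path, 22.0 kcal/mol, is lower than that on the exo ortho path, 23.7 kcal/mol. Pairing the endo ortho path with the exo meta path, the barrier in electronic energy above the separated molecules at ωB97M-V/def2-TZVP//B3LYP-D3(BJ)/def2-SVP in the gas phase on the endo ortho path, 22.7 kcal/mol, and that on the exo meta path, 23.0 kcal/mol, are about the same.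

How evenly do the two new bonds advance at each saddle point? In rising order of the synchronicity at the transition state: the endo meta path, 0.64; the exo meta path, 0.74; the endo ortho path, 0.91, and the exo ortho path, 0.93, about the same. Which bond has come further in the meta pair? There, C9-C4 is further along than C7-O1 at the transition state of the exo meta path, and C9-C4 is further along than C7-O1 at the transition state of the endo meta path. Where on the path does each transition state stand? The transition state of the endo meta path is early, while the transition state of the exo meta path is central. In the ortho pair, the transition state of the exo ortho path is central, and the transition state of the endo ortho path is central.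

What do the two sides of each reaction come to? The exo meta product has a reaction energy of -34.8 kcal/mol in electronic energy between the separate, relaxed molecules of the two sides at ωB97M-V/def2-TZVP//B3LYP-D3(BJ)/def2-SVP in the gas phase on the exo meta path. The endo meta product has a reaction energy of -31.7 kcal/mol in electronic energy between the separate, relaxed molecules of the two sides at ωB97M-V/def2-TZVP//B3LYP-D3(BJ)/def2-SVP in the gas phase on the endo meta path. The exo ortho product has a reaction energy of -31.2 kcal/mol in electronic energy between the separate, relaxed molecules of the two sides at ωB97M-V/def2-TZVP//B3LYP-D3(BJ)/def2-SVP in the gas phase on the exo ortho path. The endo ortho product has a reaction energy of -30.5 kcal/mol in electronic energy between the separate, relaxed molecules of the two sides at ωB97M-V/def2-TZVP//B3LYP-D3(BJ)/def2-SVP in the gas phase on the endo ortho path.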